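`[H]/N=C/[C:3](=O)[CH2:5][CH:4](C)C`

Two bonds break and one forms in this fragmentation: C4-H4 breaks, C5-C3 breaks, and C3-H4 forms, while C4-C5 rises to a double bond in the alkene product. The four reacting atoms close a ring of four atoms at the transition state. In `[H]/N=C/[C:3](=O)[CH2:5][CH:4](C)C>>C[C:4](C)=[CH2:5].[H]/N=C/[CH:3]=O` the acyl carbon C3 bears an iminomethyl (trans) group; in `C=C[C:3](=O)[CH2:5][CH:4](C)C>>C[C:4](C)=[CH2:5].C=C[CH:3]=O` it bears a vinyl group. Nothing else differs. The varied group sits directly on C3, an atom that gives up its bond to C5 and takes up H4, and it stays with C3 in the aldehyde product, `[H]/N=C/C=O` or `C=CC=O`.

What does exchanging a terminal methylene for an imine nitrogen do to the barrier? Which of the changing bonds responds at the saddle point, and where does the charge on C3 stand?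

On conventions, what follows is electronic energy at B3LYP-D3/TZVP in the gas phase wherever nothing else is named, with each barrier counted from the reactant as the data set optimised it on its own. The energies are the RGD1 data set's own, at B3LYP-D3/TZVP; the set assigned each saddle point to its reaction with a trained classifier and reports no path followed from any of them at a DFT level; bond orders and charges are ours, at B3LYP-D3(BJ)/def2-SVP on the data set's geometries. For the pair, the calculation finds that from the vinyl member to the iminomethyl (trans) member the barrier in electronic energy at B3LYP-D3/TZVP in the gas phase (above the reactant as the data set optimised it on its own) goes down by 4.9 kcal/mol, from 72.5 kcal/mol to 67.6 kcal/mol.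

For what follows, by bond order is meant the Wiberg bond order in the IAO basis, by charge the IAO charge, at B3LYP-D3(BJ)/def2-SVP on the data set's geometries. The group stands on C3. The bond to ask about next is C5-C3, which holds C3 to the alkyl chain in the reactant. Computed geometries show that C5-C3 at the transition state of the vinyl member, 1.72 Å, is longer than that bond at the transition state of the iminomethyl (trans) member, 1.65 Å. Within each member, at the transition state of the iminomethyl (trans) member, C5-C3 is less advanced than C3-H4, and at the transition state of the vinyl member, C3-H4 is further along than C5-C3. The same bond can be set against the hydrogen donor bond: at the transition state of the iminomethyl (trans) member, C5-C3 is less advanced than C4-H4, and C4-H4 is further along than C5-C3 at the transition state of the vinyl member.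

The charge on the substituted atom is the next quantity: the charge on C3 at the transition state of the iminomethyl (trans) member, 0.21 e, is more negative than that at the transition state of the vinyl member, 0.25 e. Several other descriptors of the four-atom ring leave nothing to separate: the two members are about the same in the C3-H4 distance, the charge on H4, the charge on C4 and the charge on C5, all at the transition state.

As to where each saddle point lies between its two sides, the transition state of the iminomethyl (trans) member is late, whereas the transition state of the vinyl member is central. On the product side, the reaction energy in electronic energy at B3LYP-D3/TZVP in the gas phase (between the molecules of the two sides, each as the data set optimised it on its own) for the iminomethyl (trans) member, 26.9 kcal/mol, is higher than that for the vinyl member, 23.7 kcal/mol.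

There remains C4-H4, the bond at the atom of the ring that is not attached to C3. In the optimised structures C4-H4 at the transition state of the iminomethyl (trans) member, 1.79 Å, is longer than that bond at the transition state of the vinyl member, 1.70 Å. Does this distance go along with the barrier in the pair?

In this pair the lower barrier in electronic energy at B3LYP-D3/TZVP in the gas phase goes with the longer C4-H4 distance at the transition state.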